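The bonds come first, read from the step: `[Cu:1]<-1(<-[CH2:2]=[CH:3]1CNC(=O)COc1ccc(cc1)N1C=CC(C[C@H]1C)=O)([B:5]1OCCO1)<-[P:4](C(C)(C)C)(C(C)(C)C)C>>[Cu:1](<-[P:4](C(C)(C)C)(C(C)(C)C)C)[C@H:3](CNC(=O)COc1ccc(N2C=CC(=O)C[C@H]2C)cc1)[CH2:2][B:5]1OCCO1`. As the drawing has it, C2-B5 forms, and Cu1-B5 and Cu1-C2 break. The step is the shift of a boryl group from copper to the end carbon of a bound alkene. At the start Cu1 holds di-tert-butylmethylphosphine and a boryl group. The terminal alkene is held side-on through C2 and C3, and B5 sits in a dioxaborolane ring. C3 carries a side chain with an amide and an aryl ether, ending in a methyl-bearing dihydropyridinone ring. The source of both geometries and energies is a neural network potential named OrbMol v2; OrbMol v2 imitates ωB97M-V/def2-TZVPD, and a small network trained at that level on like steps corrected both geometries and energies. The complex was taken as a singlet throughout.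

The forecaster was given the drawing, the kind of step, the method and a note on the starting form, and no number. The forecaster reasoned that the electron-rich Cu1-B5 bond would push into the alkene while the empty p orbital on boron accepted density from C2. It judged that boron would go to the less hindered end, leaving copper on C3, whose withdrawing aminomethyl arm would help stabilise the carbon-copper bond. It expected the phosphine, a good donor, to crowd the metal only modestly, and it reasoned that the alkene was already almost set up for its turn into the Cu1-B5 plane, which pointed to a modest barrier. It judged the step clearly downhill, with strong boron-carbon and copper-carbon bonds replacing a weak side-on hold and a copper-boron bond. It gave the distant amide and enone only a minor stabilising role. It placed the saddle point early to moderate, with Cu1-B5 stretching only slightly and B5 still bridging toward C2.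

The calculation answers in turn. Gas-phase electronic energy is meant, counted from the starting minimum. This step has a 12.7 kcal/mol barrier. The barrier is that of a single starting conformer. The end lies 21.1 kcal/mol below the start.

The lengths follow. In the first minimum Cu1-B5 is 2.04 Å, at the transition state 2.05 Å. Cu1-C2 passes from 2.06 Å in the first minimum to 1.99 Å at the saddle point and to 2.83 Å in the second minimum. Cu1-C3 goes from 2.14 Å in the first minimum to 2.02 Å at the saddle and to 1.97 Å in the second minimum. C3-C2 stands at 1.47 Å at the transition state, against 1.38 Å in the first minimum and 1.55 Å in the second minimum. At the transition state Cu1-P4 reads 2.19 Å; it is 2.28 Å in the first minimum and 2.22 Å in the second minimum. In the second minimum C2-B5 stands at 1.56 Å. No length is given for C2-B5 in the transition structure, where the method is less certain. The drawing fixed the direction of addition, the calculation did not find it, and the direction that puts Cu1 on C2 is not covered here. No other reactive group of the molecule was tried.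

The verdicts come last. The guess of 11.5 kcal/mol for the barrier lay 1.2 kcal/mol too low. The forecast of -25.0 kcal/mol for the end minus the start lay 3.9 kcal/mol too low. On Cu1-B5 at the saddle point the forecaster said 2.16 Å, which is 0.11 Å too long.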